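I start with what is drawn. The base is `[SH-]`, a sulfur anion carrying one hydrogen. The substrate is `[CH3:2][CH2:6][F:4]`, a chain of two carbons. C6 holds the fluorine F4. Its neighbour C2 is a methyl carbon, and H2 is one of its hydrogens. The whole change is `[SH-:9].[CH3:2][CH2:6][F:4]>>[SH2:9].[CH2:2]=[CH2:6].[F-:4]`.

I go through the bonds one at a time. S9-H2 forms. H2-C2 breaks. C6-F4 breaks, and fluoride leaves with the negative charge. C2-C6 rises to a double bond, which gives ethene. The saddle point has the anti shape.

Now the questions. How high is the barrier? Which number do I mean when I say that word? From where do I count?

I fix a convention before any energy: the level is ωB97M-V/def2-TZVP//B3LYP-D3(BJ)/ma-def2-SVP (with p functions on hydrogen) in a conductor-like polarizable continuum model of acetonitrile and the energies are given in electronic energy, unless something else is named; a barrier is counted from the separated molecules; the geometries were optimised in that medium too. In that convention the calculation gives a 45.2 kcal/mol barrier in electronic energy above the separated molecules at ωB97M-V/def2-TZVP//B3LYP-D3(BJ)/ma-def2-SVP (with p functions on hydrogen) in a conductor-like polarizable continuum model of acetonitrile. That is my reference number.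

Next, the kind of energy. Zero-point energy is the vibrational energy that a molecule keeps even in its lowest vibrational state. With it included I get a 40.8 kcal/mol barrier in electronic energy with zero-point energy above the separated molecules at ωB97M-V/def2-TZVP//B3LYP-D3(BJ)/ma-def2-SVP (with p functions on hydrogen) in a conductor-like polarizable continuum model of acetonitrile. I move on to enthalpy and find a 40.8 kcal/mol barrier in enthalpy above the separated molecules at ωB97M-V/def2-TZVP//B3LYP-D3(BJ)/ma-def2-SVP (with p functions on hydrogen) in a conductor-like polarizable continuum model of acetonitrile. As for the direction of that step, going from electronic energy to enthalpy at B3LYP-D3(BJ)/ma-def2-SVP (with p functions on hydrogen) in a conductor-like polarizable continuum model of acetonitrile lowers the barrier, counted from the separated molecules, by 4.5 kcal/mol.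

Then free energy. The same saddle point now shows a 47.8 kcal/mol barrier in free energy (harmonic, 1 atm) above the separated molecules at ωB97M-V/def2-TZVP//B3LYP-D3(BJ)/ma-def2-SVP (with p functions on hydrogen) in a conductor-like polarizable continuum model of acetonitrile. What does the treatment of the low modes do? It leads to a 48.4 kcal/mol barrier in free energy (low modes after Grimme, 1 atm) above the separated molecules at ωB97M-V/def2-TZVP//B3LYP-D3(BJ)/ma-def2-SVP (with p functions on hydrogen) in a conductor-like polarizable continuum model of acetonitrile. What does the standard state do? With the harmonic treatment I read a 45.9 kcal/mol barrier in free energy (harmonic, 1 M) above the separated molecules at ωB97M-V/def2-TZVP//B3LYP-D3(BJ)/ma-def2-SVP (with p functions on hydrogen) in a conductor-like polarizable continuum model of acetonitrile. With both changes at once I read a 46.5 kcal/mol barrier in free energy (low modes after Grimme, 1 M) above the separated molecules at ωB97M-V/def2-TZVP//B3LYP-D3(BJ)/ma-def2-SVP (with p functions on hydrogen) in a conductor-like polarizable continuum model of acetonitrile.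

Now the starting point of the count. Two partners meet here, an anion and a neutral molecule. Is there a second place from which I can count? For this second count the optimised structures yield a 46.9 kcal/mol barrier in electronic energy above the complex of the two partners at ωB97M-V/def2-TZVP//B3LYP-D3(BJ)/ma-def2-SVP (with p functions on hydrogen) in a conductor-like polarizable continuum model of acetonitrile. In free energy from the same zero there is a 44.0 kcal/mol barrier in free energy (harmonic, 1 atm) above the complex of the two partners at ωB97M-V/def2-TZVP//B3LYP-D3(BJ)/ma-def2-SVP (with p functions on hydrogen) in a conductor-like polarizable continuum model of acetonitrile. How far apart do the two zeros lie at the level of the geometries? There, counted from the complex of the two partners the barrier in electronic energy at B3LYP-D3(BJ)/ma-def2-SVP (with p functions on hydrogen) in a conductor-like polarizable continuum model of acetonitrile is 1.1 kcal/mol higher than counted from the separated molecules. One caution: in a basis of this size each partner borrows the other's basis functions once the two are close, which lowers the complex and the transition state by a few kcal/mol against the separated molecules (basis-set superposition).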